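Which bonds have to be made and broken, and between which labelled atoms, in `C[C:8]1(C)[O:5][CH:2]=[C:1]1Br>>C[C:8](C)=[C:1](Br)[CH:2]=[O:5]`? As drawn, from left to right, this step is a four-electron ring opening of a 2H-oxete. O5-C8 breaks, and this opens the ring. No pair of atoms that is unbonded on the left becomes bonded on the right. O5-C2 rises to a double bond, C1-C8 rises to a double bond, and C2-C1 drops to a single bond. The molecule on the left is a ring of four atoms, with one oxygen atom and one carbon-carbon double bond in it. C8 is its saturated carbon, and C1 and C2 are the two ends of its double bond. The molecule on the right is an open-chain aldehyde with C2 as its carbonyl carbon and O5 as its carbonyl oxygen, and its alkene carbons are C1 and C8. C8 bears two methyl groups, C1 a bromine atom and C2 a hydrogen atom. Geometries, harmonic frequencies and energies are all computed at B3LYP-D3(BJ)/def2-SVP in the gas phase; the class is one in which one molecule becomes another; a reaction energy here is the product side's energy less the reactant side's, taken between the reactant and the product, each at its lowest located minimum. For this step the calculation gives a reaction energy of -26.1 kcal/mol in electronic energy and of -27.1 kcal/mol with zero-point energy: its correction is -1.0 kcal/mol. Every vibration keeps some energy even at absolute zero, its zero-point energy; the number of molecules stays the same, so no free motion is traded for vibration: the correction comes from vibrations that have grown stiffer or softer. Leaving the class aside and counting all 14,077 computed steps in which one molecule becomes another, none larger than 26 non-hydrogen atoms, the middle one of the corrections is 0.0 kcal/mol; four in five stay between -0.9 kcal/mol and +1.8 kcal/mol; for any such step of a class not counted here the electronic reaction energy stands as the estimate; margin 1.8 kcal/mol. Narrowed to this class (319 counted steps) the median correction is -0.5 kcal/mol and four in five fall between -0.9 kcal/mol and -0.2 kcal/mol; this step's own correction lies under that range. The finer rule puts the reaction energy with zero-point energy of a further step of the class at its electronic reaction energy less 0.5 kcal/mol, margin 0.4 kcal/mol, as far as that range reaches from the median; what the margin covers is the correction's spread, not the error of a reaction energy. This step by the coarser rule: -26.1 kcal/mol unchanged, against -27.1 kcal/mol from the calculation, a gap of 1.0 kcal/mol, inside that rule's margin of 1.8 kcal/mol. The class's rule on this step: -26.1 kcal/mol less 0.5 kcal/mol gives -26.6 kcal/mol, 0.5 kcal/mol from the computed -27.1 kcal/mol, outside the class's margin of 0.4 kcal/mol; here the class's rule comes nearer.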